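How high is the barrier for this gold step? Here is the drawing, colleague. `[Au+:7]<-1(<-[C:1](C)#[C:4]1c1c(c(ccc1)-c1[nH]nc(C)c([n:5]1)=O)[NH2:3])<-[P:2](C1CCCCC1)(c1c(-c2c(OC)cccc2OC)cccc1)C1CCCCC1>>[Au:7]([C:4]1c2cccc(-c3[nH]nc(C)c([n:5]3)=O)c2[NH2+:3][C:1]=1C)<-[P:2](c1ccccc1-c1c(cccc1OC)OC)(C1CCCCC1)C1CCCCC1`. An arrow shows a ligand atom that lends electrons to the metal, and arrows from neighbouring carbons stand together for one side-on hold. Au7 sits on the alkyne C1-C4, which carries a methyl on C1 and an aryl ring on C4; the carbon next to C4's ring attachment bears N3, with H3 on it, and the following ring carbon bears a triazinone ring that holds N5. At the start Au7 holds a dimethoxybiphenylyl dicyclohexylphosphine. The step is the closure of a five-membered ring by a neighbouring heteroatom on a gold-bound alkyne. In the drawing C1-N3 forms while Au7-C1 breaks. The new ring runs through N3, C1, C4 and the aryl carbons between them, and N3 keeps H3. OrbMol v2 (a neural network potential) gave the geometries and energies. The system bears a single positive charge, and no counterion was included.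

The forecaster had the structures, the type of step, the method and a remark on the start, and no number. The forecaster took the gold cation to activate the alkyne clearly, even though the electron-rich phosphine tempered the metal's pull somewhat and its dimethoxyaryl ring perhaps added weak support. It saw that the tether forced N3 onto C1, the far carbon, in an endo closure, and judged this awkward, as the alkyne had to bend before overlap became good. It also rated N3 a weakened nucleophile, its lone pair being conjugated with the ring and drained by the electron-poor heterocycle, and it reckoned that a hydrogen bond from N3 to N5 stabilised the start and had to be partly given up. The forecaster therefore expected a moderate barrier. For the overall energy, it weighed the charge on a tetrahedral ammonium nitrogen in a strained ring, with no aromaticity yet, against a strong new carbon-nitrogen sigma bond, a firm gold-vinyl bond at C4 and a contact from H3 to N5, and it called the step moderately downhill. It then placed the saddle somewhat early, with gold slipping toward C4 as Au7-C1 stretched.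

OrbMol v2 aims to copy ωB97M-V/def2-TZVPD; a small network taught at that level on like steps corrected the electronic energies. The electronic energies hold no zero-point energy. The zero is the starting minimum, in gas-phase electronic energy. The step climbs over an activation barrier of 15.7 kcal/mol. The path started from a single initial conformer. The second minimum sits 8.7 kcal/mol below the first.

Now the geometry. C1-N3 is 2.27 Å at the saddle and 1.50 Å in the second minimum. At the transition state Au7-C1 is 2.73 Å; it is 2.28 Å in the first minimum and 3.08 Å in the second minimum. Au7-C4 moves from 2.32 Å through 2.11 Å at the saddle to 2.06 Å. C4-C1 moves from 1.22 Å through 1.26 Å at the transition state to 1.34 Å. The angle Au7-C4-C1 reads 105° at the saddle, against 73° in the first minimum and 128° in the second minimum. Au7-P2 is 2.31 Å in the first minimum, 2.31 Å at the saddle point and 2.32 Å in the second minimum. The contact H3···N5 is 2.0 Å in the first minimum, 2.0 Å at the saddle and 2.1 Å in the second minimum.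

Now the verdicts. On the barrier the forecaster offered 12.0 kcal/mol, which is 3.7 kcal/mol too low. On end minus start the forecaster named -8.0 kcal/mol, which is 0.7 kcal/mol too high. The guess of 2.00 Å for C1-N3 at the saddle ended up 0.27 Å too short. On Au7-C1 at the saddle the forecaster offered 2.70 Å, which is 0.03 Å too short. Just this step of the cycle was computed.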